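`C=[CH:8]C.O=[CH:1][NH:4]O`

The ring of atoms in which the bonds change holds four atoms at the saddle point: C8, H8, N4 and C1. The step as drawn is `C=[CH:8]C.O=[CH:1][NH:4]O>>C=[C:8](C)[CH:1]=O.O[NH2:4]`. The steps classed with this one are steps that start from two molecules, taken from a public data set and computed anew; they share one pattern of bonds with it: a carbon-carbon bond forms, a hydrogen-nitrogen bond forms, a carbon-hydrogen bond breaks and a carbon-nitrogen bond breaks. Membership goes by the changing bonds and by which of them share an atom, not by what else the molecules bear; the largest member has 10 non-hydrogen atoms.

One molecule, `C=[CH:8]C`, is propene. Its reacting atom is C8, the middle carbon of the three: a double bond joins it to the methylene end, a single bond joins it to the methyl group, and its one hydrogen is H8. The other molecule, `O=[CH:1][NH:4]O`, is a formamide with a hydroxyl group on its nitrogen. C1 is the formyl carbon: it carries a double bond to oxygen, a hydrogen of its own and the single bond to N4. N4 carries C1, a hydrogen of its own and the hydroxyl oxygen.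

Two bonds break: C8-H8 breaks in propene, and N4-C1 breaks in the formamide. Two bonds form, both between the two molecules: C8-C1 forms, and H8-N4 forms. In the products, C8 bears C1 in place of H8, which gives `C=[C:8](C)[CH:1]=O`, methacrolein, with a formyl group on the alkene carbon. N4 bears the former H8 in place of C1, which gives `NO`, hydroxylamine, with two hydrogens on its nitrogen.

The two barriers are taken from the separated molecules; one level serves throughout, B3LYP-D3(BJ)/def2-SVP, for geometries and harmonic frequencies too; free energies are for ideal gases at 1 atm each, 298.15 K; in this class two molecules meet at the saddle point. Zero-point energy, thermal enthalpy and entropy all change on the way up; the first two changes, and minus the temperature times the third, make the electronic barrier a free energy of activation. A correction of +11.0 kcal/mol leads from this step's barrier of 62.5 kcal/mol in electronic energy to 73.5 kcal/mol in free energy. Two molecules become one unit at the saddle point, so free motion turns into vibration: the entropy term alone comes to +13.0 kcal/mol. 130 of this class's steps give a median correction of +9.7 kcal/mol; their middle four fifths span +8.3 kcal/mol to +11.2 kcal/mol; the step told here lies inside that range. With only the electronic barrier of a further step in hand: add 9.7 kcal/mol, keep 1.5 kcal/mol as margin; at least four of five counted steps lay inside. On this step the rule predicts 72.2 kcal/mol, the calculation finds 73.5 kcal/mol, 1.3 kcal/mol away, inside the margin.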